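For the reaction `c1ccc2c(c1)c(-c1ocn[c:9]1[Cl:8])cn2C[C@@H]1CO1.c1cc[n-:7]c1>>[Cl-:8].c1ccc2c(c1)c(-c1ocn[c:9]1-[n:7]1cccc1)cn2C[C@@H]1CO1`, how high is the barrier, and how long are C9-N7 and Cl8-C9 at the transition state?

The forecaster judged that C9 was not the activated position of the oxazole ring. It reasoned that attack at C9 would push negative charge mainly onto the neighbouring ring carbon. The forecaster thought that neither the ring oxygen nor the indolyl group on that carbon would stabilise a carbanion well. It expected only inductive help from the adjacent ring nitrogen and from the chlorine. It also judged pyrrolide a soft and rather weak nucleophile. The forecaster expected no stable addition intermediate, and it pictured a single concerted act with nitrogen entering as chlorine left. The forecaster reasoned that chloride should be a much more stable anion than pyrrolide, and it thought that this would help somewhat. It expected the poor charge acceptance of the ring to keep the barrier up all the same. The forecaster expected C9-N7 to be well stretched beyond a normal bond between a ring carbon and nitrogen, and it expected Cl8-C9 to be lengthened in a fairly balanced way.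

The reaction is an attack of an anionic nucleophile on an aromatic carbon that bears a halogen.

In the substrate, C9 bears Cl8 and belongs to the five-membered oxazole ring. The pyrrolide carries its formal negative charge on N7. C9-N7 forms and Cl8-C9 breaks, while the three-membered ring with its oxygen is drawn unchanged on both sides.

Now the energies. The scale is gas-phase electronic energy, and a barrier counts from the complex of the two partners, unless said otherwise. The source of geometries and energies is the neural network potential OrbMol v2.

For this step the calculation arrives at a barrier that comes to 31.0 kcal/mol. The blind forecast of 25.0 kcal/mol for the barrier came out 6.0 kcal/mol too low. The overall step carries a reaction energy that comes to -36.7 kcal/mol between the minima at the two ends of the path, where the products lie together as one complex. Only one starting conformer was followed.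

Next comes the saddle point itself. Charges and Wiberg bond orders are those of GFN2-xTB. The optimised structure has a C9-N7 bond order of 0.50 at the transition state and a Cl8-C9 bond order of 0.86.

Then the lengths. On the nitrogen side, the optimised structures have C9-N7 at 1.40 Å at the product end of the path and C9-N7 at 1.86 Å at the transition state. The forecast of 1.85 Å for C9-N7 came out 0.01 Å too short. On the chlorine side, the computed values are Cl8-C9 at 1.71 Å at the reactant end of the path and Cl8-C9 at 1.82 Å at the transition state. The forecast of 2.10 Å for Cl8-C9 came out 0.28 Å too long. The potential was trained to reproduce ωB97M-V/def2-TZVPD results. The numbers include one correction fitted to DFT on like steps: the energy of the saddle point was lowered by three tenths of a kcal/mol.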